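What happens in this step, and how high is its barrier: `C[C@H]1C[C@H](C)CN(c2c(N(C(Nc3ccc(C#N)cc3)=O)C[CH:6]=[CH2:1])[c:7]c([C@@H](C(F)(F)F)CC(O)=O)cc2)C1>>N1(C[C@H](C[C@H](C)C1)C)c1ccc([c:7]2c1N(C[C@H:6]2[CH2:1])C(=O)Nc1ccc(C#N)cc1)[C@@H](C(F)(F)F)CC(O)=O`?

Let us read the drawing. C7 is the ring carbon that carries the unpaired electron. One of its ring neighbours bears a side chain holding a trifluoromethyl group and a carboxylic acid; the other bears the nitrogen with the allyl group. That same nitrogen also carries a carbonyl group, which joins it to a second nitrogen and a cyanophenyl ring. In the allyl group, C6 is the inner alkene carbon, tied through a methylene group to that nitrogen, and C1 is the terminal carbon. What happens here is a closure of a five-membered ring by an aryl radical on an allyl group. One bond forms, C6-C7, and C1-C6 turns into a single bond. In the product the unpaired electron sits on C1, outside the new ring.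

Now two questions. How far apart are C6 and C7 at the transition state, and how much has C1-C6 changed there? The alkene gives C1-C6 measuring 1.32 Å at the start of the path. The computed saddle point shows C6-C7 of length 2.28 Å at the saddle, with C1-C6 of length 1.35 Å in the transition state. The closed ring shows a C6-C7 length of 1.54 Å in the path's last minimum, alongside C1-C6 measuring 1.48 Å at the path's product end.

How high is the climb, then? For the climb, gas-phase free energy (1 atm, 298 K, Grimme's treatment of low modes) is meant, measured from the reactant-side minimum. OrbMol v2 (a neural network potential) gave both geometries and energies. This step carries a 4.8 kcal/mol barrier. And where does the step finish? It comes out with a -25.4 kcal/mol reaction energy, from start to end of the path. The path was followed from a single starting conformer. The potential was built to copy ωB97M-V with def2-TZVPD.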